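All four paths share their two starting molecules, and we put them on the board together: `O=C1CC[N+:4](=[CH2:8])[N-:7]1` and `C/[CH:5]=[CH:1]\[N+](=O)[O-]`. In the ring molecule, C8 is the methylene end, doubly bonded to the positively charged N4, and N7 is the negatively charged nitrogen next to the carbonyl group. In the alkene, C1 bears the nitro group, C5 bears the methyl group, and a double bond joins the two. On every path two new bonds form, and a new ring closes through N4, N7, C8, C1 and C5. C8-N4 drops to a single bond, and C5-C1 drops to a single bond as well. One of the four, drawn in full, runs `O=C1CC[N+:4](=[CH2:8])[N-:7]1.C/[CH:5]=[CH:1]\[N+](=O)[O-]>>C[C@H:5]1[CH2:8][N:4]2CCC(=O)[N:7]2[C@H:1]1[N+](=O)[O-]`.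

Now the fork. C8-C5 and N7-C1 form on two of the paths, the exo nitro-bearing carbon at nitrogen path and the endo nitro-bearing carbon at nitrogen path, and these lead to `C[C@H:5]1[CH2:8][N:4]2CCC(=O)[N:7]2[C@H:1]1[N+](=O)[O-]` and `C[C@@H:5]1[CH2:8][N:4]2CCC(=O)[N:7]2[C@@H:1]1[N+](=O)[O-]`. C8-C1 and N7-C5 form on the remaining two, the endo nitro-bearing carbon at carbon path and the exo nitro-bearing carbon at carbon path, and these lead to `C[C@H]1[C@@H]([N+](=O)[O-])CN2CCC(=O)N12` and `C[C@@H]1[C@H]([N+](=O)[O-])CN2CCC(=O)N12`. Within each pair the new bonds carry the same labels, and the two paths go by their names, exo and endo. The two products drawn for each pair are mirror images, but the hand drawn is arbitrary, as each path gives both enantiomers. We write three questions beside the drawings. How far has each new bond come at its transition state? What barrier does each path have? And what goes along with that barrier across the four?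

By bond order is meant the Wiberg bond order in the IAO basis, by charge the IAO charge, at B3LYP-D3(BJ)/def2-SVP. We walk the paths one at a time. C8-C5 stands at 45% of its change in bond order at the transition state of the exo nitro-bearing carbon at nitrogen path, and N7-C1 stands at 24% of its change in bond order. We turn to the bonds C8-C1 and N7-C5, where C8-C1 stands at 36% of its change in bond order at the transition state of the endo nitro-bearing carbon at carbon path, and N7-C5 stands at 40% of its change in bond order. Back on C8-C5 and N7-C1, C8-C5 stands at 50% of its change in bond order at the transition state of the endo nitro-bearing carbon at nitrogen path, and N7-C1 stands at 21% of its change in bond order. The remaining path brings us again to C8-C1 and N7-C5: C8-C1 stands at 33% of its change in bond order at the transition state of the exo nitro-bearing carbon at carbon path, and N7-C5 stands at 40% of its change in bond order.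

Next we ask how high each saddle point stands. The setting, unless another is named: electronic energy, ωB97M-V/def2-TZVP//B3LYP-D3(BJ)/def2-SVP, the gas phase, with a barrier measured from the separated molecules. Across the four paths, the calculation has them in rising order of the barrier in electronic energy above the separated molecules at ωB97M-V/def2-TZVP//B3LYP-D3(BJ)/def2-SVP in the gas phase: the exo nitro-bearing carbon at carbon path, 3.8 kcal/mol, and the endo nitro-bearing carbon at carbon path, 4.4 kcal/mol, about the same; the endo nitro-bearing carbon at nitrogen path, 8.0 kcal/mol; the exo nitro-bearing carbon at nitrogen path, 9.7 kcal/mol. Looking at the pair that forms C8-C1, the barrier in electronic energy above the separated molecules at ωB97M-V/def2-TZVP//B3LYP-D3(BJ)/def2-SVP in the gas phase of the exo nitro-bearing carbon at carbon path and that of the endo nitro-bearing carbon at carbon path lie 0.6 kcal/mol apart, which counts as about the same. The exo nitro-bearing carbon at carbon path and the endo nitro-bearing carbon at carbon path lie too close to name a winner.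

What sets the transition states apart? Which new bond has come further on the pair that forms N7-C1? At the transition state of the exo nitro-bearing carbon at nitrogen path, C8-C5 is further along than N7-C1. At the transition state of the endo nitro-bearing carbon at nitrogen path, N7-C1 is less advanced than C8-C5. And where does each saddle point stand along its own path? The transition state is early in all four paths.

We can also look at the nitro-bearing carbon itself. Where C1 meets N7, the optimised structures have a charge of -0.09 e on C1 at the transition state of the exo nitro-bearing carbon at nitrogen path and a charge of -0.11 e on C1 at the transition state of the endo nitro-bearing carbon at nitrogen path. Where C1 meets C8, they have a charge of -0.17 e on C1 at the transition state of the endo nitro-bearing carbon at carbon path and a charge of -0.18 e on C1 at the transition state of the exo nitro-bearing carbon at carbon path.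

That leaves the products on the board, and in rising order of the reaction energy in electronic energy between the separate, relaxed molecules of the two sides at ωB97M-V/def2-TZVP//B3LYP-D3(BJ)/def2-SVP in the gas phase: the endo nitro-bearing carbon at nitrogen path, -49.1 kcal/mol, and the exo nitro-bearing carbon at nitrogen path, -49.1 kcal/mol, about the same; the endo nitro-bearing carbon at carbon path, -46.0 kcal/mol, and the exo nitro-bearing carbon at carbon path, -46.0 kcal/mol, about the same. Does the reaction energy go along with the barrier here?

Among the four paths, in every pair that differs in both, the lower barrier in electronic energy above the separated molecules at ωB97M-V/def2-TZVP//B3LYP-D3(BJ)/def2-SVP in the gas phase goes with the higher reaction energy between the separate, relaxed molecules of the two sides; in one further pair the barrier differs though the reaction energy does not.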